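`C=C/[CH:8]=[CH:2]\[CH:7]=[CH:3]/[CH2:5]Cc1ccccc1>>C=C[CH2:8]/[CH:2]=[CH:7]\[CH:3]=[CH:5]\Cc1ccccc1`

`C=C/[CH:8]=[CH:2]\[CH:7]=[CH:3]/[CH2:5]C1CCC1>>C=C[CH2:8]/[CH:2]=[CH:7]\[CH:3]=[CH:5]\C1CCC1`

Read from left to right, both reactions drawn here are of one class: each is a [1,5]-sigmatropic hydrogen shift.

The one change between the two structures is the group on C5: a benzyl group in the benzyl member, a cyclobutyl group in the cyclobutyl member. The benzyl group is a methylene carrying a phenyl ring; the cyclobutyl group is a saturated ring of four carbons, attached through one ring carbon. Each reactant is an open-chain conjugated triene. A terminal vinyl group stands on C8, C8 is double-bonded to C2, C2 is joined to C7, C7 is double-bonded to C3, and C3 is joined to C5, a saturated carbon that carries the varied group and two hydrogens, one of them H5. In both members the H5-C5 bond breaks and the H5-C8 bond forms. C5-C3 rises to a double bond, as does C7-C2; C3-C7 drops to a single bond, as does C2-C8. The varied group sits directly on C5, an atom that gives up its bond to H5. In each product C8 is a saturated carbon bearing the former H5 and the vinyl group, and a conjugated diene runs from C2 to C5, with the varied group on C5.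

Both levels use one set of geometries, optimised at B3LYP-D3(BJ)/def2-SVP; the two barriers have the same kind of zero: the reactant at its lowest located minimum; all barriers here are electronic energies in the gas phase; two barriers that lie 1.0 kcal/mol or less apart count as too close to call.

At M06-2X/def2-TZVP the barrier is 43.9 kcal/mol for the benzyl member and 42.5 kcal/mol for the cyclobutyl member: the two lie 1.4 kcal/mol apart, and the cyclobutyl member has the lower barrier.

The barriers at ωB97M-V/def2-TZVP are 43.1 kcal/mol for the benzyl member and 41.9 kcal/mol for the cyclobutyl member; the gap is 1.2 kcal/mol, and the lower barrier is the cyclobutyl member's.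

Going from M06-2X/def2-TZVP to ωB97M-V/def2-TZVP, the barrier of the benzyl member moves by -0.8 kcal/mol, that of the cyclobutyl member by -0.6 kcal/mol; taken as the cyclobutyl member's barrier less the benzyl member's, the gap is -1.4 kcal/mol at M06-2X/def2-TZVP and -1.2 kcal/mol at ωB97M-V/def2-TZVP, a move of 0.2 kcal/mol.

Taking the counted pairs of the class together, 243 pairs of 139 reactions, a barrier's move has a median size of 0.2 kcal/mol, a gap's move one of 0.2 kcal/mol, and eight of ten gaps move by no more than 0.5 kcal/mol; where the gap is called at M06-2X/def2-TZVP, in 111 pairs, the order holds at ωB97M-V/def2-TZVP in 102, turns in none and is too close to call in 9; the class's count takes in this pair too.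

If a further pair of this class is in question, the gap at M06-2X/def2-TZVP carries over to ωB97M-V/def2-TZVP as it is, within 0.5 kcal/mol in eight cases of ten; a barrier's own median move, 0.2 kcal/mol, does not exceed a gap's 0.2 kcal/mol; these numbers are on the change of level alone, not on how true either level is.

Here the gap moves by 0.2 kcal/mol, which is within the allowance of 0.5 kcal/mol; and the order stands: the lower barrier is the cyclobutyl member's at M06-2X/def2-TZVP and at ωB97M-V/def2-TZVP.

How often such an estimate holds was counted on some computed cases of the class; for further cases it may hold less often.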